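Study notes on one carbon shift, for later use. What the forecaster could see: the two structures, the list of bonds that change, the level and the medium. What it could not see: any number from the calculation.

The reaction as drawn is `C=[C:3](C)[C@H:6](O)[C:1](C)=[O:9]>>C=[C:3](C)[O:9]/[C:1](C)=[CH:6]/O`. On the left, C6 carries a hydroxyl group and a hydrogen and sits between two carbons: C3, an alkene carbon with a methyl group and a methylene end, and C1, a ketone carbon with a methyl group and the oxygen O9. On the right, C3 is bonded to O9, C1 and C6 share a double bond, and the hydroxyl group is still on C6. So C3 moves from C6 to O9. The C3-O9 bond forms, C6-C3 breaks, C1-O9 drops to a single bond and C6-C1 rises to a double bond, all in the same step. The reacting atoms C3, C6, C1 and O9 form a ring of four atoms at the transition state.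

The forecaster thought such a shift had no easy pericyclic pathway. The forecaster reasoned that C3 would have to hold its old and new partners at once while the pi systems reorganised. The forecaster expected the hydroxyl group on C6 to ease the cost somewhat by stabilising the developing double bond there. It thought the methyl group on C1 and the alkene on C3 would give some further stabilisation in the stretched structure. The forecaster concluded that the four-membered cyclic transition state would still outweigh these aids. For the geometry, the forecaster expected both partial bonds to be long and of like length, since the two bonds joined first-row atoms of comparable size. The forecaster reasoned that carbon-oxygen bonds were intrinsically shorter, and that C3-O9 should therefore end a little shorter than C6-C3. The forecaster concluded that the transition state would be central.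

Now the calculation, energies to begin with. The level is ωB97M-V/def2-TZVP//B3LYP-D3(BJ)/def2-SVP in the gas phase and the energies are given in electronic energy, unless something else is named; a barrier is counted from the minimum at the reactant end of the path. The climb comes out as a barrier of 90.5 kcal/mol in electronic energy above the minimum at the reactant end of the path at ωB97M-V/def2-TZVP//B3LYP-D3(BJ)/def2-SVP in the gas phase. The blind forecast of 46.0 kcal/mol for the barrier in electronic energy above the minimum at the reactant end of the path at ωB97M-V/def2-TZVP//B3LYP-D3(BJ)/def2-SVP in the gas phase came out 44.5 kcal/mol too low. For the overall step, the calculation gives a reaction energy of 19.6 kcal/mol in electronic energy between the minima at the two ends of the path at ωB97M-V/def2-TZVP//B3LYP-D3(BJ)/def2-SVP in the gas phase. The path runs in one stage.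

Next the geometry of the saddle point. For the forming bond, the optimised structures have a C3-O9 distance of 1.38 Å at the product end of the path and a C3-O9 distance of 1.86 Å at the transition state. The forecast of 2.00 Å for C3-O9 came out 0.14 Å too long, which counts as a hit. The bond being broken shows a C6-C3 distance of 1.53 Å at the reactant end of the path and a C6-C3 distance of 2.19 Å at the transition state. The forecast of 2.15 Å for C6-C3 came out 0.04 Å too short, which counts as a hit. The two partial bonds, though, differ more in length than the forecaster expected.

Then the electrons. By bond order is meant the Wiberg bond order in the IAO basis, by charge the IAO charge, at B3LYP-D3(BJ)/def2-SVP. The two bonds to C3 carry a C3-O9 bond order of 0.48 at the transition state and a C6-C3 bond order of 0.36. Around C1 the computed structure has a C6-C1 bond order of 1.30 and a C1-O9 bond order of 1.42. The migrating carbon has 0.02 e on C3 at the reactant end of the path and 0.18 e on C3 at the transition state. The carbon it leaves has 0.05 e on C6 at the reactant end of the path and -0.09 e on C6 at the transition state. The oxygen has -0.40 e on O9 at the reactant end of the path and -0.38 e on O9 at the transition state.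

How far along is the saddle point? C3-O9 has covered 48% of the way to its product bond order, and C6-C3 has covered 63% of the way to its product bond order. The two forming and breaking bonds have made 55% of their change in bond order on average, and the calculation adds a synchronicity of 0.86 at the transition state. The blind forecast that the transition state would be central holds: the transition state is central.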